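`O=[C:3]1[O:8][CH2:4][C@@H:7]1Cl>>O=[C:3]=[O:8].Cl[CH:7]=[CH2:4]`

`O=[C:3]1[O:8][CH2:4][C@@H:7]1c1ncco1>>O=[C:3]=[O:8].c1coc([CH:7]=[CH2:4])n1`

As drawn, from left to right, either reaction is a loss of carbon dioxide from a beta-lactone ([2+2] cycloreversion to an alkene).

One change separates the two structures: the chloro member has a chlorine atom on C7, and the oxazol-2-yl member has an oxazol-2-yl group on that atom. That group is a five-membered ring holding one nitrogen and one oxygen, with two ring double bonds, and it is attached through the ring carbon that stands between the nitrogen and the oxygen. Each reactant is a four-membered lactone ring. Going round it: C3 is the carbonyl carbon, O8 the ring oxygen, C4 a methylene, and C7 a methine that closes the ring back onto C3. In both members two ring bonds break, C7-C3 and C4-O8, and no bond forms between atoms that were apart. The other two ring bonds, C7-C4 and O8-C3, each rise to a double bond. The varied group sits directly on a reacting atom, C7, at one end of the breaking bond C7-C3. The products are carbon dioxide, built from C3, O8 and the carbonyl oxygen, and an alkene built from C7 and C4, with the chlorine atom or the oxazol-2-yl group still on C7.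

The barriers are given in electronic energy, in the gas phase; the energies at both levels rest on the geometries optimised at B3LYP-D3(BJ)/def2-SVP; for either member a barrier is the height above the reactant at its lowest located minimum; gaps of 1.0 kcal/mol or less are left uncalled.

At B3LYP-D3(BJ)/def2-SVP, the chloro member has a barrier of 41.3 kcal/mol and the oxazol-2-yl member one of 36.9 kcal/mol: the two lie 4.4 kcal/mol apart, and the oxazol-2-yl member has the lower barrier.

The chloro member's barrier stands at 38.4 kcal/mol and the oxazol-2-yl member's at 34.1 kcal/mol at B3LYP-D3(BJ)/def2-TZVP; the oxazol-2-yl member's is the lower by 4.3 kcal/mol.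

From B3LYP-D3(BJ)/def2-SVP to B3LYP-D3(BJ)/def2-TZVP the chloro member's barrier moves by -2.9 kcal/mol and the oxazol-2-yl member's by -2.8 kcal/mol: the gap (the oxazol-2-yl member's barrier less the chloro member's) goes from -4.4 kcal/mol to -4.3 kcal/mol and so moves by 0.1 kcal/mol.

Taking the counted pairs of the class together, 196 pairs of 106 reactions, a single barrier moves by a median of 3.4 kcal/mol, the gap of a pair by a median of 0.5 kcal/mol, signs left aside; eight of ten gaps stay within 1.0 kcal/mol; counted over the 151 pairs whose gap is called at B3LYP-D3(BJ)/def2-SVP: the same order at B3LYP-D3(BJ)/def2-TZVP in 140, the other order in none, too close to call in 11; this pair is one of those counted.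

With a further pair of the class in view, the estimate of the gap at B3LYP-D3(BJ)/def2-TZVP is the gap at B3LYP-D3(BJ)/def2-SVP, to within 1.0 kcal/mol in eight cases of ten; against a gap's 0.5 kcal/mol, a barrier's own median move is 3.4 kcal/mol: twice as much or more; these numbers leave aside how near either level comes to the truth.

Worked on this pair: a move of 0.1 kcal/mol, within the allowance of 1.0 kcal/mol; and the order stands: the lower barrier is the oxazol-2-yl member's at B3LYP-D3(BJ)/def2-SVP and at B3LYP-D3(BJ)/def2-TZVP.

How often such an estimate holds was counted on some computed cases of the class; for further cases it may hold less often.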